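`C[C:9]1(C)[O:6][CH:8]=[C:1]1C(=O)C(F)(F)F>>C[C:9](C)=[C:1](C(=O)C(F)(F)F)[CH:8]=[O:6]`

`C[C:9]1(C)[O:6][CH:8]=[C:1]1c1cc(F)cc(F)c1>>C[C:9](C)=[C:1](c1cc(F)cc(F)c1)[CH:8]=[O:6]`

Each of the two reactions drawn here, read from left to right, is a four-electron ring opening of a 2H-oxete.

The single change between the two structures is the group on C1: a trifluoroacetyl group, bonded through its carbonyl carbon, in the trifluoroacetyl member, and a 3,5-difluorophenyl ring, bonded through a ring carbon, in the 3,5-difluorophenyl member. Each reactant contains a four-membered ring of one oxygen and three carbons, with one carbon-carbon double bond in it. Around the ring, O6 is bonded to C8, which bears one hydrogen; C8 is double-bonded to C1; C1 is bonded to C9, which carries two methyl groups; and C9 is bonded back to O6. In both reactions O6-C9 breaks, and no bond forms between atoms that were unbonded. As drawn, O6-C8 rises to a double bond, C8-C1 drops to a single bond, and C1-C9 rises to a double bond. The varied group thus stands on a reacting atom: C1 keeps its three neighbours and is bonded directly to C9, one end of the breaking bond. Each product is an open-chain alkene: C1 carries an aldehyde group, made up of C8 and O6, along with the varied group, and C9 holds the two methyl groups at the other end of the double bond.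

The two barriers have the same kind of zero: the reactant at its lowest located minimum; at 1.0 kcal/mol or less a gap counts as too close to call; each structure is the one optimised at B3LYP-D3(BJ)/def2-SVP, whatever the level of its energy; the kind of energy and the medium stay the same throughout: electronic energy, in the gas phase.

For the trifluoroacetyl member the barrier at B3LYP-D3(BJ)/def2-SVP is 18.9 kcal/mol, for the 3,5-difluorophenyl member it is 24.2 kcal/mol: the trifluoroacetyl member has the lower barrier, by 5.3 kcal/mol.

At B3LYP-D3(BJ)/def2-TZVP, the trifluoroacetyl member has a barrier of 17.4 kcal/mol and the 3,5-difluorophenyl member one of 22.4 kcal/mol; the gap is 5.0 kcal/mol, and the lower barrier is the trifluoroacetyl member's.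

From B3LYP-D3(BJ)/def2-SVP to B3LYP-D3(BJ)/def2-TZVP the trifluoroacetyl member's barrier moves by -1.5 kcal/mol and the 3,5-difluorophenyl member's by -1.8 kcal/mol; with its sign, as the 3,5-difluorophenyl member's barrier less the trifluoroacetyl member's, the gap reads +5.3 kcal/mol and then +5.0 kcal/mol: a move of 0.3 kcal/mol.

Over 368 counted pairs, made of 264 reactions of this class, 1.8 kcal/mol is the median size of a barrier's move and 0.3 kcal/mol that of a gap's; eight of ten gaps move by 0.6 kcal/mol or less; 296 of the pairs have a gap that is called at B3LYP-D3(BJ)/def2-SVP: at B3LYP-D3(BJ)/def2-TZVP the order is kept in 291 of these, turned round in none and too close to call in 5; this pair is among those counted.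

For a further pair of this class, the estimate of the gap at B3LYP-D3(BJ)/def2-TZVP is the gap at B3LYP-D3(BJ)/def2-SVP, to within 0.6 kcal/mol in eight cases of ten; a barrier by itself moves by 1.8 kcal/mol in the median, at least twice as far as a gap (0.3 kcal/mol); these numbers leave aside how near either level comes to the truth.

This pair's gap moves by 0.3 kcal/mol, within the allowance of 0.6 kcal/mol; the trifluoroacetyl member has the lower barrier at B3LYP-D3(BJ)/def2-SVP and at B3LYP-D3(BJ)/def2-TZVP alike: the order holds.

How often such an estimate holds was counted on some computed cases of the class; for further cases it may hold less often.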